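`C[SiH:7](C)[O:8]/[CH:3]=[CH:1]\[C:4](C(F)(F)F)=[O:5]`

The bond to be made is O5-Si7 and the bond to be broken is O8-Si7, in the reaction `C[SiH:7](C)[O:8]/[CH:3]=[CH:1]\[C:4](C(F)(F)F)=[O:5]>>C[SiH:7](C)[O:5]/[C:4](C(F)(F)F)=[CH:1]\[CH:3]=[O:8]`. Si7 carries one hydrogen and two methyl groups on both sides of the arrow. In the reactant, Si7 is joined to O8, O8 to C3, C3 by a double bond to C1, C1 to C4, and C4 by a double bond to O5. C4 also carries the trifluoromethyl group, which stays on C4 in the product. The chain from silicon to the carbonyl oxygen therefore runs over six atoms: Si7, O8, C3, C1, C4, O5. As drawn, O8 and C4 stand on the same side of the C1-C3 double bond.

In the product, Si7 is joined to O5, O5 to C4, C4 by a double bond to C1, C1 to C3, and C3 by a double bond to O8. The carbon skeleton stays as it was, with C1 between C3 and C4. C4-C1 rises to a double bond and C1-C3 drops to a single bond, so the double bond at C1 passes from the C3 side to the C4 side. C3-O8 rises to a double bond and O5-C4 drops to a single bond, so the carbonyl group passes from C4 to C3. C3 bears one hydrogen in both structures, which makes it an aldehyde carbon in the product. As drawn, O5 and C3 stand on the same side of the C4-C1 double bond.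

How high is the barrier to this transfer of silicon?

No structure was relaxed in a solvent: each number there rests on single points at the gas-phase geometries and is set against the gas phase; energies are electronic, at B3LYP-D3(BJ)/def2-SVP, the barrier counted from the minimum at the reactant end of the path; 0.5 kcal/mol or less counts as about the same. The calculation gives the transfer of Si7 from O8 to O5 a barrier of 10.0 kcal/mol in the gas phase. Acetonitrile lowers the barrier by 0.2 kcal/mol in the conductor-like model and lowers it by 0.4 kcal/mol in SMD: both count as about the same as in the gas phase. Toluene lowers the barrier by 0.1 kcal/mol in the conductor-like model and leaves it unchanged to the tenth of a kcal/mol in SMD: both count as about the same as in the gas phase. Between the two solvents in the conductor-like model the barrier differs by 0.1 kcal/mol, which counts as about the same. By charge is meant the IAO charge. The labelled atoms are C1, C3, C4, O5, O8 and Si7 as drawn: O5-Si7 forms, O8-Si7 breaks, C4-C1 rises to a double bond, C3-O8 rises to a double bond, O5-C4 drops to a single bond and C1-C3 drops to a single bond. The labelled atoms bear about as much charge, whatever its sign, at the transition state as at the reactant end of the path. Take 100 steps computed alike whose labelled atoms bear about as much charge, signs aside, at the transition state: acetonitrile in the conductor-like model lowers the barrier in 48 of them, leaves it about the same in 35 and raises it in 17; this step is among the 35 with about the same barrier; in SMD acetonitrile leaves this step's barrier about the same.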